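The step is drawn as `CC(C)/[N:7]=[C:8](\C)[O:1][c:6]1ccccc1>>CC(C)[N:7]([C:8](C)=[O:1])[c:6]1ccccc1`. As drawn, from left to right, this step is a Chapman rearrangement. In the reactant, N7 carries an isopropyl group through a single bond and is joined to C8 by a double bond. C8 bears a methyl group and the oxygen O1, and O1 links C8 to C6, a carbon of an unsubstituted phenyl ring. This molecule is an aryl imidate. C6 carries no hydrogen, and the other five ring carbons carry one each. C6 and N7 stand at the two ends of the chain C6, O1, C8, N7, with two atoms between them. Reactant and product are isomers, and neither carries a formal charge. The C6-N7 bond forms and the C6-O1 bond breaks, as C6 passes from O1 to N7. O1-C8 rises to a double bond and C8-N7 drops to a single bond. The product is an amide in which N7 holds three carbon substituents: the isopropyl group, the phenyl ring through C6, and the acetyl group through C8. Barriers are heights above the reactant at its lowest located minimum; all barriers rest on electronic energies from B3LYP-D3(BJ)/def2-SVP; a solvent model enters by single points alone, on the geometries optimised in the gas phase. The barrier of this step is 40.7 kcal/mol in the gas phase, 38.7 kcal/mol in a conductor-like polarizable continuum model of acetonitrile, and the shift is -2.0 kcal/mol. In the class as counted, 151 steps, the median shift of the barrier is -2.1 kcal/mol; eight of ten lie between -3.5 kcal/mol and -1.1 kcal/mol; this step, itself counted, lies within that span. When a further step of the class is taken up, the barrier in the conductor-like model of acetonitrile is estimated as the one in the gas phase less 2.1 kcal/mol; the margin on that is 1.4 kcal/mol, the farthest that the span runs from its median; the margin takes up the spread of the shift: how near a continuum model comes to a real solvent is another matter; more than half of the median shift is margin here (1.4 kcal/mol of 2.1 kcal/mol): the direction carries to a further step, the size much less so. Carried out on this step, the rule gives 40.7 kcal/mol less 2.1 kcal/mol, that is 38.6 kcal/mol, beside 38.7 kcal/mol computed in the conductor-like model of acetonitrile, and that leaves 0.1 kcal/mol, inside the margin; the barrier in the gas phase, left as it is, lies 2.0 kcal/mol from the value computed in the conductor-like model of acetonitrile.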